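`C[N+:3](=[CH2:2])[CH2-:5].CCO[CH:7]=[C:9](C)C`

Both reactions start from the same dipole, `[CH2:2]=[N+:3]([CH2-:5])C`, whose carbon ends C2 and C5 flank N3, and both close the same two new bonds, C2-C7 and C5-C9, to give a five-membered ring. The alkene carbon C9 carries two methyl groups in each case, and C7 carries one hydrogen. With the ethoxy group the reaction is drawn as `C[N+:3](=[CH2:2])[CH2-:5].CCO[CH:7]=[C:9](C)C>>CCO[C@@H:7]1[CH2:2][N:3](C)[CH2:5][C:9]1(C)C`; with the methoxymethyl group it is drawn as `C[N+:3](=[CH2:2])[CH2-:5].COC[CH:7]=[C:9](C)C>>COC[C@@H:7]1[CH2:2][N:3](C)[CH2:5][C:9]1(C)C`. Along the way, C2-N3 and C7-C9 each drop to a single bond. The one difference is the group on C7, an atom on which a new bond forms. In the ethoxy member its oxygen is bonded directly to C7; in the methoxymethyl member a methylene unit stands between that oxygen and C7.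

What does moving the oxygen one atom away from C7 do to the barrier? What happens at C2-C7, the new bond on the changed atom, and what at C5-C9? Unless something else is named, barriers are counted from the separated molecules and given in electronic energy, in the gas phase, at ωB97M-V/def2-TZVP//B3LYP-D3(BJ)/def2-SVP. Each member's transition state is the endo one; the exo paths are not compared here. In the calculation, going from the methoxymethyl member to the ethoxy member raises the barrier in electronic energy above the separated molecules at ωB97M-V/def2-TZVP//B3LYP-D3(BJ)/def2-SVP in the gas phase by 3.1 kcal/mol, from 2.0 kcal/mol to 5.1 kcal/mol.

Now the transition states. By bond order is meant the Wiberg bond order in the IAO basis, by charge the IAO charge, at B3LYP-D3(BJ)/def2-SVP. The transition state is early in both members. The new bond on the changed atom comes up for inspection here: C2-C7 at the transition state of the methoxymethyl member, 2.54 Å, is longer than that bond at the transition state of the ethoxy member, 2.40 Å. Turning to the far side of the reacting atoms, the two members are about the same in the C5-C9 distance, the charge on C2 and the charge on C5, all at the transition state. Each transition state also sets its own two new bonds against each other. C2-C7 at the transition state of the ethoxy member, 2.40 Å, is shorter than C5-C9, 2.46 Å, and C2-C7 and C5-C9 are about equally far along at the transition state of the ethoxy member. C5-C9 at the transition state of the methoxymethyl member, 2.48 Å, is shorter than C2-C7, 2.54 Å, and at the transition state of the methoxymethyl member, C5-C9 and C2-C7 are about equally far along.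

What charge sits on the two alkene carbons? On the changed atom, the charge on C7 at the transition state of the ethoxy member, 0.01 e, is more positive than that at the transition state of the methoxymethyl member, -0.19 e, and at its neighbour, the charge on C9 at the transition state of the methoxymethyl member, 0.01 e, is more positive than that at the transition state of the ethoxy member, -0.04 e.

Where does the step end? The reaction energy in electronic energy between the separate, relaxed molecules of the two sides at ωB97M-V/def2-TZVP//B3LYP-D3(BJ)/def2-SVP in the gas phase for the ethoxy member, -71.4 kcal/mol, is higher than that for the methoxymethyl member, -73.1 kcal/mol. The geometry calculation supplies a second pair of barriers: the barrier in electronic energy above the separated molecules at B3LYP-D3(BJ)/def2-SVP in the gas phase for the methoxymethyl member, -3.1 kcal/mol, is lower than that for the ethoxy member, 1.5 kcal/mol.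

Does the C2-C7 distance at the transition state go along with the barrier in this pair?

In this pair the lower barrier in electronic energy above the separated molecules at ωB97M-V/def2-TZVP//B3LYP-D3(BJ)/def2-SVP in the gas phase goes with the longer C2-C7 distance at the transition state.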